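`CN(C)C(=O)[C:2]1=[C:8](C)[O:10][C:3](=[O:6])[C:9]1=[O:5]`

At the reactant end of the path, the molecule is a five-membered ring of four carbon atoms and one oxygen atom, with every ring bond intact. Going round it from the ring oxygen O10, the atoms are C3, C9, C2 and C8, and C8 is joined to O10. C3 carries the carbonyl oxygen O6 and C9 carries the carbonyl oxygen O5, so the two carbonyl carbons stand next to each other. C2 carries the dimethylamide group, C8 carries a methyl group, and C2 and C8 are joined by the ring's carbon-carbon double bond. The step as drawn is `CN(C)C(=O)[C:2]1=[C:8](C)[O:10][C:3](=[O:6])[C:9]1=[O:5]>>CN(C)C(=O)[C:2]([C:8](C)=[O:10])=[C:9]=[O:5].[C-:3]#[O+:6]`. The step drawn here, read from left to right, is a loss of carbon monoxide from a furan-2,3-dione to an alpha-oxoketene.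

Reading the two sides against each other, O10-C3 breaks and C3-C9 breaks, and these are the two ring bonds that C3 has. C3 is lost with O6 as `[C-]#[O+]`. What stays is the open chain `C[C:8](=[O:10])[C:2](=[C:9]=[O:5])C(=O)N(C)C`, in which C2 holds the dimethylamide group, the carbonyl unit around C8 and the ketene unit of C9 and O5. C8 keeps O10 and its methyl group, and C9 keeps O5. In the drawing, O10-C8 rises to a double bond, C9-C2 rises to a double bond, C3-O6 rises to a triple bond and C2-C8 drops to a single bond. Two things stay open from the structures alone: the place of the transition state along the path and its height.

What follows is electronic energy at B3LYP-D3(BJ)/def2-SVP in the gas phase wherever nothing else is named, with each barrier counted from the minimum at the reactant end of the path. Bond orders are Wiberg bond orders in the IAO basis. Along the path the bonds change in one stage.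

Where does the transition state lie? The transition state comes at 51% of the stretch of the path in which the bonds change. How far have the two breaking bonds come by the measure of bond order? The two breaking bonds have made 71% of their change in bond order at the transition state, on average: by that measure (under 40% early, over 60% late) it is late; where it lies on the way, in per cent of the stretch, is another measure. The atoms to look at are O10, C3 and C9, with C3 between the other two: at 50% of the stretch of the path in which the bonds change the electronic energy at B3LYP-D3(BJ)/def2-SVP in the gas phase is 30.0 kcal/mol above the minimum at the reactant end of the path, with O10-C3 at 2.10 Å (bond order 0.23), C3-C9 at 2.13 Å (0.32). How high is the barrier of this step? The calculation gives a 30.0 kcal/mol barrier in electronic energy above the minimum at the reactant end of the path at B3LYP-D3(BJ)/def2-SVP in the gas phase, set beside a 29.6 kcal/mol barrier in electronic energy above the minimum at the reactant end of the path at ωB97M-V/def2-TZVP//B3LYP-D3(BJ)/def2-SVP in the gas phase. C3 is again the atom to look at, with its bonds to O10 and C9: at 76% of the stretch of the path in which the bonds change the electronic energy at B3LYP-D3(BJ)/def2-SVP in the gas phase is 28.2 kcal/mol above the minimum at the reactant end of the path, with O10-C3 at 2.34 Å (bond order 0.11), C3-C9 at 2.47 Å (0.11). The point at 76% of that stretch is not the path's end: its energy stands 8.3 kcal/mol above the minimum at the product end of the path. The step has a reaction energy of 19.9 kcal/mol in electronic energy between the minima at the two ends of the path at B3LYP-D3(BJ)/def2-SVP in the gas phase.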